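Seeing `c1c(ccc(c1Cl)OCc1oc(=O)c2c(ccc[c:2]2[Cl:6])n1)Cl.c1c[n-:3]nc1>>c1c2c(c(oc(COc3c(Cl)cc(cc3)Cl)n2)=O)[c:2](cc1)-[n:3]1cccn1.[Cl-:6]`, the forecaster pictured one displacement at C2 with a single transition state. In kind, the step is an attack by an anion at an aromatic carbon that carries a halogen.

How much help does the ring give at C2? The forecaster judged the ring to be only moderately activated. It reasoned that the lactone carbonyl could take up negative charge through the ring. The forecaster assumed that the ring nitrogen would help mainly by induction. And what of the attacker? The forecaster judged the pyrazolide to be a delocalised and fairly weak anionic nucleophile, one that would gain less from attack than a hard localised anion. What must be given up before the transition state can form? The forecaster reasoned that ion-dipole contacts and hydrogen contacts would stabilise the two partners in the gas phase, and that part of this stabilisation would be lost at the saddle point. The forecaster inferred its figure for the barrier from these points.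

What should the two changing bonds look like at that transition state? The forecaster expected C2-N3 to be well developed because the ring carbon would have to pyramidalise. It expected that bond to remain clearly longer than a finished bond between aryl carbon and nitrogen. The forecaster expected C2-Cl6 to be stretched, since the departure of chloride would accompany the attack.

What do the numbers below rest on? Behind the geometries and energies stands the neural network potential OrbMol v2. The scale is gas-phase electronic energy, from the complex of the two partners.

How high is the climb? The transition state comes with a barrier of 6.8 kcal/mol. The blind guess of 17.0 kcal/mol for the barrier ended up 10.2 kcal/mol too high. And what separates the two sides of the step? Here the calculation yields a reaction energy of -51.5 kcal/mol between the two end minima, the products lying together as one complex. The barrier counts from a single conformer and arrangement of the partners, and a lower one may exist.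

Next, what has to be known about the bonds themselves? Charges and Wiberg bond orders are from GFN2-xTB. The saddle point carries a bond order of 0.34 for C2-N3 at the transition state and a bond order of 0.95 for C2-Cl6.

How long is the bond to nitrogen there? The optimised structure has C2-N3 of length 2.08 Å in the transition state. The guess of 1.85 Å for C2-N3 came out 0.23 Å too short. For comparison, the other side of the step has a C2-N3 separation of 1.41 Å at the product end of the path.

That leaves the bond to chlorine. The computation shows a C2-Cl6 length of 1.73 Å at the reactant end, against C2-Cl6 measuring 1.76 Å at the saddle point. The forecast of 2.10 Å for C2-Cl6 proved 0.34 Å too long. The potential mimics ωB97M-V in def2-TZVPD. To match DFT on like steps, the energy of the saddle point was lowered by three tenths of a kcal/mol.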